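Read the groups off the drawing: `C=C[C:4]#[N+:9][O-:3].COC(=O)[C:8](C(F)F)=[O:6]>>C=C[C:4]1=[N:9][O:3][C@@:8](C(=O)OC)(C(F)F)[O:6]1`. The step drawn here, read from left to right, is a 1,3-dipolar cycloaddition of a nitrile oxide to a carbonyl group.

On the left stand two separate molecules. In the smaller one, a vinyl group sits on C4, the carbon end of the nitrile oxide. C4 is triple-bonded to N9, which carries a formal plus charge, and O3 on N9 carries a formal minus charge. The other molecule is a ketone: its carbonyl carbon C8 is double-bonded to O6 and bears a methyl ester and a difluoromethyl group. That molecule has a second carbonyl, in the ester, but the one that reacts in the drawing is O6-C8.

On the right stands one molecule. C4-O6 is a new bond and O3-C8 is a new bond, so two bonds form and the two molecules are joined at both ends. No pair of atoms comes apart in this step. O6-C8 drops to a single bond. C4-N9, drawn triple on the left, is drawn double on the right. The formal charges on N9 and O3 are gone from the product. The new ring has five members: C4, N9, O3, C8 and O6. C8 now carries four different groups, and the product is drawn as one mirror-image form at that centre.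

A reaction energy here is the product side's energy less the reactant side's, taken between the separate, relaxed molecules of the two sides; a single level serves throughout, B3LYP-D3(BJ)/def2-SVP in the gas phase, for geometries and harmonic frequencies too; in this class two molecules become one; 298.15 K, every species an ideal gas at 1 atm; the entropy term means minus the temperature times the entropy of the product side less that of the reactant side, so lost entropy shows as a plus. For this step the calculation gives a reaction energy of -38.3 kcal/mol in electronic energy and of -21.0 kcal/mol in free energy: its correction is +17.3 kcal/mol. The entropy term, taken alone, is +15.0 kcal/mol: joining two molecules into one turns translation and rotation into vibration; the remaining +2.3 kcal/mol of the correction comes from zero-point energy and thermal enthalpy. Across all classes, over 30,148 computed steps in which two molecules become one (none larger than 28 non-hydrogen atoms), the middle one of the corrections is +18.1 kcal/mol; four in five stay between +16.0 kcal/mol and +19.8 kcal/mol; for a similar step of a class not counted here the rule by the count of molecules says: add 18.1 kcal/mol to its electronic reaction energy; margin 2.1 kcal/mol. The margin is too narrow for some kinds of joining, though, whose correction is only about 15 kcal/mol. The 75 steps counted for this class have their median correction at +17.4 kcal/mol, and four in five of the corrections lie between +16.2 kcal/mol and +18.4 kcal/mol; this step lies inside that range. The class's own rule puts the reaction energy in free energy of a further step of the class at its electronic reaction energy plus 17.4 kcal/mol, margin 1.2 kcal/mol (how far that range reaches from its median: at least four in five of the counted steps stay within that margin); it is the correction's spread that the margin measures: how accurate the reaction energy is at this level is another matter. This step by the count of molecules: -20.2 kcal/mol, against -21.0 kcal/mol from the calculation, a gap of 0.8 kcal/mol, inside the count's margin of 2.1 kcal/mol. With the class known, -38.3 kcal/mol plus 17.4 kcal/mol comes to -20.9 kcal/mol, which leaves 0.1 kcal/mol to the computed -21.0 kcal/mol, inside the class's margin of 1.2 kcal/mol; the nearer estimate is the class's.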